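Both partners of this cycloaddition carry substituents directly on their reacting atoms. In `N#C[C:9]#[N+:4][O-:3]` the carbon C9 bears a cyano group and is triply bonded to N4, which holds a formal positive charge; the terminal oxygen O3 holds the formal negative charge. In `CC(=O)/[CH:7]=[CH:8]/Cl` the alkene carbon C7 bears an acetyl group and its neighbour C8 bears a chlorine atom, the two substituents lying on opposite sides of the double bond as drawn. The product `CC(=O)[C@H:7]1[C:9](C#N)=[N:4][O:3][C@@H:8]1Cl` is a five-membered ring in which the acetyl-bearing carbon is joined to the cyano-bearing carbon and the chlorine-bearing carbon is joined to oxygen.

The drawn structures fix what must happen. C9-C7 forms and O3-C8 forms. C9-N4 drops to a double bond, and C7-C8 drops to a single bond. At the transition state the reacting atoms form a ring of five atoms, with the acetyl carbonyl group and the C7-C8 double bond in the arrangement denoted s-cis. The whole change reads `N#C[C:9]#[N+:4][O-:3].CC(=O)/[CH:7]=[CH:8]/Cl>>CC(=O)[C@H:7]1[C:9](C#N)=[N:4][O:3][C@@H:8]1Cl`.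

Three questions remain open once the structures have been read. How many stages does the path have? Where along the bond changes does the energy reach its top, and how high is that top? And at what point of the path does each of the two new bonds reach the middle of its change?

Two conventions are needed for the discussion. Throughout, the bond orders are of Wiberg's kind, in the IAO basis. Likewise, energies are given in electronic energy at B3LYP-D3(BJ)/def2-SVP in the gas phase, unless something else is named, and a barrier is counted from the complex of the two partners.

On the first question, the path has a single stage. This case is therefore followed as one continuous passage from the complex to the ring.

The place to look on the climb is the pair of contacts that close the ring, one at the cyano-bearing carbon and one at the oxygen. In the computed path, at 26% of the stretch of the path in which the bonds change the electronic energy at B3LYP-D3(BJ)/def2-SVP in the gas phase is 15.9 kcal/mol above the complex of the two partners, with C9-C7 at 2.25 Å (bond order 0.24), O3-C8 at 2.36 Å (0.18).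

The next matter is the position of the top itself. According to the calculation, the transition state comes at 30% of the stretch of the path in which the bonds change, and judged by how far the bond changes have come, the transition state is early. The height of the top comes out as a barrier of 16.1 kcal/mol in electronic energy above the complex of the two partners at B3LYP-D3(BJ)/def2-SVP in the gas phase. A single-point evaluation on the same geometries yields a barrier of 18.0 kcal/mol in electronic energy above the complex of the two partners at ωB97M-V/def2-TZVP//B3LYP-D3(BJ)/def2-SVP in the gas phase.

Beyond the top, attention turns to the progress of each new bond taken separately. For the carbon-carbon contact, C9-C7 is half changed at 43% of the stretch of the path in which the bonds change. For the oxygen-carbon contact, O3-C8 is half changed at 56% of that stretch. What is shown here is where each bond stands along the path; nothing beyond these two positions is claimed.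

It remains to inspect the product end, where the ring is closed and the lengths of the two new bonds can be read beside the energy released. In the optimised path, at 98% of the stretch of the path in which the bonds change the electronic energy at B3LYP-D3(BJ)/def2-SVP in the gas phase is 28.5 kcal/mol below the complex of the two partners, with C9-C7 at 1.54 Å (bond order 0.95), O3-C8 at 1.56 Å (0.86).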